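How high is the barrier for `C/[N:7]=[N+:3](\C)[N-:5]C(=O)C(F)(F)F.C[C:6]#[C:2]C(F)(F)F>>C[N:7]1[N:3](C)[N:5](C(=O)C(F)(F)F)[C:2](C(F)(F)F)=[C:6]1C`, and how far does that number differ from one setting to another?

Let us begin with the bonds. Two bonds have to be made, N7-C6 and N5-C2, and nothing has to break outright: N7-N3 drops to a single bond, and C6-C2 drops to a double bond.

Now look at where those atoms sit. One molecule holds a chain of three nitrogens. N7 stands at one end, carries a methyl group and is joined to N3 by a double bond. N3, in the middle, carries another methyl group and the formal positive charge. N5, at the other end, carries the formal negative charge and a trifluoroacetyl group.

The other molecule is built around a triple bond: C6 carries a methyl group, and C2 carries a trifluoromethyl group. The two chain ends, N7 and N5, are the atoms that bond to these carbons. As drawn, N7 goes to the methyl-bearing carbon C6, and N5, the nitrogen with the trifluoroacetyl group, goes to C2, the carbon with the trifluoromethyl group. Each end of the chain takes one carbon, so a ring closes.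

The product is a five-membered ring, read round from N7 through N3, N5, C2 and C6 and back to N7. All three ring nitrogens keep their substituents, every ring bond at nitrogen is drawn single, and the double bond of the ring lies between C2 and C6. The formal charges of the chain are gone, and the product is drawn neutral. Both N7-C6 and N5-C2 form in the same step, and at the transition state the reacting atoms form a ring of five atoms.

That leaves the height of the pass, and how far it differs from setting to setting.

Energies are electronic, at B3LYP-D3(BJ)/def2-SVP; the barrier is counted from the complex of the two partners; each number in a solvent rests on single points at the gas-phase geometries and is set against the gas phase; 0.5 kcal/mol or less counts as about the same.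

For this step the calculation gives a barrier of 19.0 kcal/mol in the gas phase.

With the conductor-like model, acetonitrile lowers the barrier by 1.7 kcal/mol; toluene lowers it by 0.8 kcal/mol.

With SMD, acetonitrile lowers the barrier by 1.5 kcal/mol; toluene lowers it by 0.8 kcal/mol.

Which of the two continuum models is used, the conductor-like one or SMD, moves the barrier by no more than 0.5 kcal/mol for either solvent.

Charges are IAO charges.

The labelled atoms are the three chain nitrogens N7, N3 and N5 and the two triple-bonded carbons C6 and C2, and at them N7-C6 and N5-C2 form, N7-N3 drops to a single bond and C6-C2 drops to a double bond.

The labelled atoms bear 0.32 e less charge, whatever its sign, at the transition state than at the reactant end of the path.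

Of every 100 steps computed alike whose labelled atoms bear over 0.10 e less charge, signs aside, at the transition state, acetonitrile in the conductor-like model lowers the barrier in 31, leaves it about the same in 35 and raises it in 34: this step is one of the 31 with the lower barrier; in SMD acetonitrile lowers this step's barrier.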